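The bonds to be made and broken carry their atom labels in the reaction `Fc1c(F)c(F)c([C:4]#[N+:1][CH2-:7])c(F)c1F.CCN(C)[C:5]#[N:6]>>CCN(C)[C:5]1=[N:6][CH2:7][N:1]=[C:4]1c1c(F)c(F)c(F)c(F)c1F`. The step drawn here, read from left to right, is a 1,3-dipolar cycloaddition of a nitrile ylide to a cyano group. Two bonds have to be made, C4-C5 and C7-N6, and no atom leaves a partner. The nitrile ylide is a chain of three atoms, C4, N1 and C7. C4 is drawn with a triple bond to the central nitrogen N1 and bears a phenyl ring with fluorine on all five of its free positions. N1 carries the formal positive charge. C7 is a methylene end and carries the formal negative charge. The second molecule is a cyano group, C5 and N6, attached through C5 to an amino nitrogen. That amino nitrogen bears one ethyl and one methyl group, and N6 has no substituent. The new bond C4-C5 joins the carbon with the fluorinated ring to the carbon with the amino group. The new bond C7-N6 joins the methylene end to the cyano nitrogen. C5-N6 is a triple bond on the left and a double bond in the product, and the triple bond at C4 is also drawn double there. The product holds a five-membered ring of three carbons and two nitrogens, with C7 between N1 and N6. Every barrier is taken from the separated molecules; every structure stays as optimised in the gas phase; a solvent model changes the energy alone; one level serves throughout, B3LYP-D3(BJ)/def2-SVP, and the energies are electronic. This step has a barrier of 5.1 kcal/mol in the gas phase and one of 9.3 kcal/mol in a conductor-like polarizable continuum model of acetonitrile; that makes a shift of +4.2 kcal/mol. Across the 34 steps counted in this class, the shift of the barrier has +2.0 kcal/mol as its median and +0.4 kcal/mol to +3.8 kcal/mol as the span of eight in ten; this step, itself counted, lies above that span. As for a further step of this class, to get the barrier in the conductor-like model of acetonitrile, add 2.0 kcal/mol to the one in the gas phase; the margin that goes with the estimate is 1.8 kcal/mol, the farthest that the span runs from its median; the margin takes up the spread of the shift: how near a continuum model comes to a real solvent is another matter; the margin of this class is larger than half of its median shift (1.8 kcal/mol against 2.0 kcal/mol): in eight of ten counted steps the barrier shifts the same way, by +0.4 kcal/mol at one end and +3.8 kcal/mol at the other, so the class gives the direction and not the size. With this step's own numbers the rule reads 5.1 kcal/mol plus 2.0 kcal/mol, or 7.1 kcal/mol; the calculation in the conductor-like model of acetonitrile gives 9.3 kcal/mol, and that leaves 2.2 kcal/mol, outside the margin; with nothing added the gap would be 4.2 kcal/mol.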